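Notes to self, on one saddle point and the many numbers it carries: `COC[C@@H:9](C(=O)OC)[CH2:3][O:2][C:1](SC)=[S:4]>>COC[C:9](C(=O)OC)=[CH2:3].CS[C:1](=[O:2])[SH:4]`.

H9-S4 forms, H9-C9 breaks and C3-O2 breaks. C9-C3 rises to a double bond, O2-C1 rises to a double bond, and C1-S4 drops to a single bond. Reading the left side: S4 is the sulfur doubly bound to C1, C1 also holds O2 and a methylthio group, O2 is joined to the methylene C3, and C3 is joined to C9, which carries H9, a methoxymethyl group and the ester group. The right side holds `[CH2:3]=[C:9](COC)C(=O)OC`, with C9 and C3 doubly bound, and `CS[C:1](=[O:2])[SH:4]`, with the former H9 on S4 and O2 doubly bound to C1. The transition state has the reacting atoms H9, C9, C3, O2, C1 and S4 in a ring of six, with the ester carbonyl group s-trans to the forming C9-C3 double bond.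

The step drawn here, read from left to right, is a Chugaev elimination.

How high is the saddle point above the reactant? Which of several correct numbers do I write down when somebody says "the barrier"? How far does that number move with the kind of energy, with the method on unchanged geometries, and with a continuum solvent? Where does the step end?

What follows is electronic energy at ωB97M-V/def2-TZVP on geometries from B3LYP-D3(BJ)/def2-SVP in the gas phase wherever nothing else is named, with each barrier counted from the reactant at its lowest located minimum. The calculation gives a barrier of 41.1 kcal/mol in electronic energy above the reactant at its lowest located minimum at ωB97M-V/def2-TZVP//B3LYP-D3(BJ)/def2-SVP in the gas phase.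

Now up the ladder of energy kinds, starting from that bare value. Zero-point energy is the energy of vibration that a molecule retains even at absolute zero. With it counted in, the step shows a barrier of 36.0 kcal/mol in electronic energy with zero-point energy above the reactant at its lowest located minimum at ωB97M-V/def2-TZVP//B3LYP-D3(BJ)/def2-SVP in the gas phase. Enthalpy brings a barrier of 36.2 kcal/mol in enthalpy above the reactant at its lowest located minimum at ωB97M-V/def2-TZVP//B3LYP-D3(BJ)/def2-SVP in the gas phase. The harmonic treatment of free energy comes out as a barrier of 35.2 kcal/mol in free energy (harmonic, 1 atm) above the reactant at its lowest located minimum at ωB97M-V/def2-TZVP//B3LYP-D3(BJ)/def2-SVP in the gas phase. Handling the low modes after Grimme turns that into a barrier of 35.5 kcal/mol in free energy (low modes after Grimme, 1 atm) above the reactant at its lowest located minimum at ωB97M-V/def2-TZVP//B3LYP-D3(BJ)/def2-SVP in the gas phase. Then the standard state: the harmonic treatment gives a barrier of 35.2 kcal/mol in free energy (harmonic, 1 M) above the reactant at its lowest located minimum at ωB97M-V/def2-TZVP//B3LYP-D3(BJ)/def2-SVP in the gas phase. The Grimme treatment gives a barrier of 35.5 kcal/mol in free energy (low modes after Grimme, 1 M) above the reactant at its lowest located minimum at ωB97M-V/def2-TZVP//B3LYP-D3(BJ)/def2-SVP in the gas phase. Back at the method that made the geometries, going from electronic energy to electronic energy with zero-point energy at B3LYP-D3(BJ)/def2-SVP in the gas phase lowers the barrier, counted from the reactant at its lowest located minimum, by 5.1 kcal/mol. At the far end of the same ladder, going from electronic energy to free energy (low modes after Grimme, 1 M) at B3LYP-D3(BJ)/def2-SVP in the gas phase lowers the barrier, counted from the reactant at its lowest located minimum, by 5.6 kcal/mol.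

Next, keep the geometries and swap the method. The barrier in electronic energy above the reactant at its lowest located minimum in the gas phase, always with the saddle point and the minima on both sides as optimised at B3LYP-D3(BJ)/def2-SVP, comes to 35.5 kcal/mol at B3LYP-D3(BJ)/def2-SVP, 41.8 kcal/mol at M06-2X/6-311+G(d,p), 42.3 kcal/mol at M06-2X/def2-TZVP, 37.2 kcal/mol at PBE0-D3(BJ)/def2-SVP and 41.1 kcal/mol at ωB97M-V/def2-TZVP. Three of these also need their shift noted against the geometries' own method. Set against B3LYP-D3(BJ)/def2-SVP, M06-2X/6-311+G(d,p)//B3LYP-D3(BJ)/def2-SVP raises the barrier, counted from the reactant at its lowest located minimum, by 6.3 kcal/mol, both in electronic energy in the gas phase. With the triple-zeta basis, set against B3LYP-D3(BJ)/def2-SVP, M06-2X/def2-TZVP//B3LYP-D3(BJ)/def2-SVP raises the barrier, counted from the reactant at its lowest located minimum, by 6.8 kcal/mol, both in electronic energy in the gas phase. The remaining one: set against B3LYP-D3(BJ)/def2-SVP, PBE0-D3(BJ)/def2-SVP//B3LYP-D3(BJ)/def2-SVP raises the barrier, counted from the reactant at its lowest located minimum, by 1.6 kcal/mol, both in electronic energy in the gas phase.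

Continuum solvent is the last thing to vary. Going from the gas phase to a conductor-like polarizable continuum model of acetonitrile at B3LYP-D3(BJ)/def2-SVP, in electronic energy, moves the barrier, counted from the reactant at its lowest located minimum, by 0.3 kcal/mol, which counts as about the same, and going from the gas phase to the SMD (solvation model based on density) continuum model of acetonitrile at B3LYP-D3(BJ)/def2-SVP, in electronic energy, moves the barrier, counted from the reactant at its lowest located minimum, by 0.1 kcal/mol, which counts as about the same. On the toluene side, going from the gas phase to a conductor-like polarizable continuum model of toluene at B3LYP-D3(BJ)/def2-SVP, in electronic energy, moves the barrier, counted from the reactant at its lowest located minimum, by 0.2 kcal/mol, which counts as about the same, and going from the gas phase to the SMD (solvation model based on density) continuum model of toluene at B3LYP-D3(BJ)/def2-SVP, in electronic energy, moves the barrier, counted from the reactant at its lowest located minimum, by 0.1 kcal/mol, which counts as about the same.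

That leaves the far end of the path, with the two products apart from the saddle point. The step has a reaction energy of 2.7 kcal/mol in electronic energy between the minima at the two ends of the path at B3LYP-D3(BJ)/def2-SVP in the gas phase. The path ends with a reaction energy of 4.6 kcal/mol in electronic energy between the minima at the two ends of the path at ωB97M-V/def2-TZVP//B3LYP-D3(BJ)/def2-SVP in the gas phase.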